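In `C[C:2](=[O:8])[O:7][C@H:1]([CH3:6])c1ccoc1` the carbon C1 carries four different groups: a hydrogen, the ester oxygen O7, the methyl carbon C6 and a furan ring, a five-membered ring attached through a ring carbon that has no bond to the ring oxygen. O7 is bonded to the carbonyl carbon C2, and C2 also bears the carbonyl oxygen O8 and a methyl group of its own. C6 carries three hydrogens, H6 among them, and its only bond to a heavy atom goes to C1. With labels on the reacting atoms, the step is `C[C:2](=[O:8])[O:7][C@@H:1](c1ccoc1)[CH3:6]>>C[C:2]([OH:8])=[O:7].c1cc([CH:1]=[CH2:6])co1`. As drawn, from left to right, this step is an ester pyrolysis (syn elimination of an acid from a carboxylic or carbonic ester).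

The reacting atoms lie along one chain in the reactant: C6 is bonded to C1, C1 to O7, O7 to C2 and C2 to O8, with H6 on C6 at one end of it. O8 bears no hydrogen as drawn. The H6-C6 bond breaks and the new H6-O8 bond forms. C1-O7 breaks, and this parts the molecule into two products, `C[C:2](=[O:7])[OH:8]` and `[CH2:6]=[CH:1]c1ccoc1`. C6-C1 rises to a double bond. O7-C2 rises to a double bond, and C2-O8 drops to a single bond. The furan ring stays on C1 and the methyl group stays on C2, and neither of them has a bond on the list of changes. At the saddle point the reacting atoms C1, O7, C2, O8, H6 and C6 form a ring of six atoms. New in the products are a carboxylic acid group, acetic acid being the one molecule, and a vinyl group on the furan ring in the other, with C1 bearing one hydrogen and C6 two.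

Counted from the reactant at its lowest located minimum; in this class one molecule passes through the saddle point; all at B3LYP-D3(BJ)/def2-SVP, geometries and harmonic frequencies too, as an ideal gas at 298.15 K and 1 atm. Added here are the changes in zero-point energy and thermal enthalpy and the entropy term, which is minus the temperature times the change in entropy. The barrier goes from 42.4 kcal/mol in electronic energy to 36.7 kcal/mol in free energy: by -5.7 kcal/mol. By itself the entropy term is -1.3 kcal/mol: on one molecule's way to the saddle point, translation and nearly all rotation stay as they were. Four in five of 208 counted reactions of the class show a correction from -5.8 kcal/mol to -3.8 kcal/mol, median -4.8 kcal/mol; here it lies inside that range. What to try on a further reaction of the class: take off 4.8 kcal/mol, allow a margin of 1.0 kcal/mol; at least four cases in five stayed inside that. Here: 42.4 kcal/mol less 4.8 kcal/mol leaves 37.6 kcal/mol, against 36.7 kcal/mol computed: 0.9 kcal/mol apart, inside the margin.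

How often such an estimate holds was counted on some computed cases of the class; for further cases it may hold less often.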